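`F[C:7]([CH:9]=[CH2:3])=[CH2:4].O=C/[CH:6]=[CH:1]/C(F)(F)F`

One group is swapped and nothing else: the substituent on C1 of the aldehyde partner is a trifluoromethyl group in `O=C/C=C/C(F)(F)F` and a 2-furyl group in `O=C/C=C/c1ccco1`. The diene `C=CC(=C)F` is common to both. The trifluoromethyl member runs as `F[C:7]([CH:9]=[CH2:3])=[CH2:4].O=C/[CH:6]=[CH:1]/C(F)(F)F>>O=C[C@@H:6]1[CH2:4][C:7](F)=[CH:9][CH2:3][C@H:1]1C(F)(F)F`.

Reading the drawing like any planned ring synthesis, C3 and C4 are the two methylene ends of the diene, and C7 carries the fluorine. C1 and C6 are the two alkene carbons of the aldehyde partner, with the aldehyde group on C6. Two bonds form, C3-C1 and C4-C6. C1-C6, C3-C9 and C7-C4 each drop to a single bond, and C9-C7 rises to a double bond. The swapped group therefore sits directly on an atom that gains a bond, and it is one carbon away from the other new bond.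

That leaves plain questions for anyone choosing between these two partners. How high is the barrier with each group? Does the swap touch only the new bond at C1, or C4-C6 as well? What happens to the charge on C1, and where does the step end?

What follows is electronic energy at ωB97M-V/def2-TZVP on geometries from B3LYP-D3(BJ)/def2-SVP in the gas phase wherever nothing else is named, with each barrier counted from the separated molecules. Going from the trifluoromethyl member to the 2-furyl member raises the barrier in electronic energy above the separated molecules at ωB97M-V/def2-TZVP//B3LYP-D3(BJ)/def2-SVP in the gas phase by 5.1 kcal/mol, from 15.7 kcal/mol to 20.8 kcal/mol.

Now the transition states. By bond order is meant the Wiberg bond order in the IAO basis, by charge the IAO charge, at B3LYP-D3(BJ)/def2-SVP. The new bond at the swapped carbon is the one to check, against its partner on the far side of the forming ring. At the transition state of the trifluoromethyl member, C4-C6 is less advanced than C3-C1. Turning to the other group, at the transition state of the 2-furyl member, C3-C1 and C4-C6 are about equally far along. How evenly do the bonds change across the whole set of reacting atoms? The synchronicity at the transition state of the trifluoromethyl member, 0.76, is smaller than that at the transition state of the 2-furyl member, 0.97. And how far along the path does each member stand? The transition state is early in both members.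

Next comes the carbon that carries the group. The charge on C1 at the transition state of the 2-furyl member, -0.12 e, is more positive than that at the transition state of the trifluoromethyl member, -0.16 e. What about the remaining measures of progress and charge? The two members are about the same in the mean share of their change in bond order that the two forming bonds have made, the charge on C3, the charge on C4 and the charge on C6, all at the transition state.

Where does the step end once the ring is closed? The reaction energy in electronic energy between the separate, relaxed molecules of the two sides at ωB97M-V/def2-TZVP//B3LYP-D3(BJ)/def2-SVP in the gas phase for the trifluoromethyl member, -49.4 kcal/mol, is lower than that for the 2-furyl member, -40.8 kcal/mol.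

Back at the barriers for a final look, the barrier in electronic energy above the separated molecules at B3LYP-D3(BJ)/def2-SVP in the gas phase for the trifluoromethyl member, 8.2 kcal/mol, is lower than that for the 2-furyl member, 15.2 kcal/mol.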